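In the reaction `[H]/[N:1]=[C:5](\O)[O:8][C:3](=C)N>>C=[C:3](N)[NH:1][C:5](O)=[O:8]`, C5 carries a hydroxyl group, a double bond to N1 and the bridging oxygen O8, while C3, joined to C5 through O8, carries an amino group and a double bond to a methylene end. A carbon-nitrogen bond forms, a carbon-oxygen bond breaks, a carbon-oxygen single bond becomes a double bond and a carbon-nitrogen double bond becomes a single bond: this step and the other members of its class, steps that start from one molecule, taken from two public data sets and computed anew, share this pattern of bonds. The sorting looks at the changing bonds and at which of them share an atom, at nothing beyond in the molecule; the members hold up to 9 non-hydrogen atoms. The reactant is an open-chain molecule in which the imine nitrogen N1 bears one hydrogen and O8 is the sole link between the carbon C5 and the vinyl carbon C3. N1 and O8 are both bonded to C5. The C3-O8 bond breaks and the new C3-N1 bond forms, so C3 passes from O8 to N1 and takes its amino group and methylene end along. C5-O8 rises to a double bond and C5-N1 drops to a single bond. At the saddle point the reacting atoms C3, O8, C5 and N1 form a ring of four atoms. The product `C=[C:3](N)[NH:1][C:5](=[O:8])O` is a carbamic acid: O8 is now the carbonyl oxygen on C5, and N1, with its one hydrogen, now bridges C5 and C3. Both barriers are electronic energies in the gas phase, counted from the minimum at the reactant end of the path, on geometries from B3LYP-D3(BJ)/def2-SVP. At B3LYP-D3(BJ)/def2-SVP this step's barrier is 39.9 kcal/mol, at ωB97M-V/def2-TZVP 41.9 kcal/mol: a move by +2.0 kcal/mol. Eight of ten of the 50 steps of its class computed alike show a move between +0.1 kcal/mol and +4.7 kcal/mol, with a median of +1.5 kcal/mol: this step lies inside that span. The class's median move, +1.5 kcal/mol, is smaller than the allowance, so it is the allowance that counts; take the barrier at B3LYP-D3(BJ)/def2-SVP of a next step computed alike and add the median of its class; the barrier at ωB97M-V/def2-TZVP should lie within 3.2 kcal/mol of that: of the steps counted, eight of ten or more bear that out. Left as it stands, this step's 39.9 kcal/mol at B3LYP-D3(BJ)/def2-SVP lies 2.0 kcal/mol from its barrier at ωB97M-V/def2-TZVP; adding the median gives 41.4 kcal/mol and leaves 0.5 kcal/mol: within the allowance. The 50 steps counted include this step.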